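`C[B:3](C)[C@H:4]1[CH:2]=[CH:7][CH:5]=[C:9]1C1CC1>>C[B:3](C)[C@@H:2]1[CH:4]=[C:9](C2CC2)[CH:5]=[CH:7]1`

`C[B:3](C)[C@@H:4]1[CH:2]=[CH:7][CH:5]=[C:9]1c1cccc(F)c1>>C[B:3](C)[C@H:2]1[CH:4]=[C:9](c2cccc(F)c2)[CH:5]=[CH:7]1`

As drawn, from left to right, either reaction is a [1,5]-sigmatropic shift of a boryl group around a cyclopentadiene ring.

The two structures differ at one position: C9 carries a cyclopropyl ring in the cyclopropyl member and a 3-fluorophenyl ring in the 3-fluorophenyl member. Each reactant is a cyclopentadiene, a five-membered carbon ring that runs C4, C2, C7, C5, C9 and back to C4. C4 is the saturated ring carbon: it bears one hydrogen and the boron atom B3, and B3 carries two methyl groups. C2-C7 and C5-C9 are the ring double bonds as drawn.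

The changes in the bonds are the same in the two reactions. B3-C2 forms and B3-C4 breaks, so the dimethylboryl group passes from C4 to the neighbouring ring carbon C2. C4-C9 rises to a double bond and C7-C5 rises to a double bond, while C2-C7 drops to a single bond and C5-C9 drops to a single bond.

The varied group stands next to the atom that gives up boron: C9 is bonded directly to C4, and C4 in turn is bonded to C2, the atom that takes boron up. C9 itself forms and breaks no bond to boron.

Each product is a cyclopentadiene isomeric with its reactant. In it, C2 is the saturated ring carbon, bearing its hydrogen and the dimethylboryl group, and the varied group remains on C9.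

No lower barrier is named where the two lie within 1.0 kcal/mol; a barrier means, for both members, the height above the reactant at its lowest located minimum; one set of geometries, from B3LYP-D3(BJ)/def2-SVP, serves both kinds of energy, and the harmonic frequencies come from there too; all barriers here come from one level, B3LYP-D3(BJ)/def2-SVP, in the gas phase; the free energies are for 298.15 K, each molecule taken as an ideal gas at 1 atm.

In electronic energy one finds a barrier of 3.6 kcal/mol for the cyclopropyl member and of 5.0 kcal/mol for the 3-fluorophenyl member: the cyclopropyl member has the lower one, by 1.4 kcal/mol.

In free energy the calculation gives 4.2 kcal/mol for the cyclopropyl member and 5.7 kcal/mol for the 3-fluorophenyl member: the two lie 1.5 kcal/mol apart, and the cyclopropyl member has the lower barrier.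

The change from electronic energy to free energy moves the cyclopropyl member's barrier by +0.6 kcal/mol and the 3-fluorophenyl member's by +0.7 kcal/mol; taken as the 3-fluorophenyl member's barrier less the cyclopropyl member's, the gap is +1.4 kcal/mol in electronic energy and +1.5 kcal/mol in free energy, a move of 0.1 kcal/mol.

Over 71 counted pairs, made of 53 reactions of this class, a gap moves by 0.3 kcal/mol in the median where a barrier moves by 0.6 kcal/mol (sizes alone), and by 0.7 kcal/mol or less in eight pairs of ten; the order that is called in electronic energy, in 45 pairs, stands in free energy in 36, is turned round in none and is too close to call in 9; the count holds this pair too.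

With a further pair of the class in view, the gap in free energy is estimated as the gap in electronic energy, plus or minus 0.7 kcal/mol in eight cases of ten; the barriers themselves move at least twice as far: 0.6 kcal/mol in the median against 0.3 kcal/mol; these numbers leave aside how near the harmonic treatment comes to the truth.

Worked on this pair: a move of 0.1 kcal/mol, within the 0.7 kcal/mol that eight of ten keep; the order of the two holds, with the cyclopropyl member the lower in electronic energy as in free energy.

How often such an estimate holds was counted on some computed cases of the class; for further cases it may hold less often.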